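Question: how many correct values can be quoted for the barrier of the cycloaddition `C[c:4]1[cH:2][cH:7]c(=O)o[cH:5]1.CO[C:1]#[C:6]C>>CO[C:1]1=[C:6](C)[C@H:7]2C(=O)O[C@@H:5]1[C:4](C)=[CH:2]2`, and what does each of them stand for?

Start with the drawn structures. The ring partner `C[c:4]1[cH:2][cH:7]c(=O)o[cH:5]1` is a six-membered ring holding a ring oxygen and a carbonyl group next to it. C7 is attached to the carbonyl carbon, C5 to the ring oxygen, and C4 carries a methyl group, with C2 lying between C4 and C7. The alkyne `C[C:6]#[C:1]OC` has a methoxy group on C1 and a methyl group on C6. In the product `CO[C:1]1=[C:6](C)[C@@H:7]2[CH:2]=[C:4](C)[C@H:5]1OC2=O` two new bonds are present: C7-C6 forms and C5-C1 forms. C6-C1 drops to a double bond, C2-C7 and C4-C5 drop to single bonds, and C2-C4 rises to a double bond. The lactone bridge stays in place between C7 and C5.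

How high does the saddle point lie, and how does the value depend on what is counted? A convention comes before any value: unless something else is named, an energy here is an electronic energy at ωB97M-V/def2-TZVP on geometries from B3LYP-D3(BJ)/def2-SVP in the gas phase, and a barrier is counted from the complex of the two partners. For this step the calculation finds a barrier in electronic energy above the complex of the two partners at ωB97M-V/def2-TZVP//B3LYP-D3(BJ)/def2-SVP in the gas phase that comes to 27.8 kcal/mol.

Now the kind of energy, one after another. With vibrations at their ground level, going from electronic energy to electronic energy with zero-point energy at B3LYP-D3(BJ)/def2-SVP in the gas phase moves the barrier, counted from the complex of the two partners, by 0.0 kcal/mol, which counts as about the same. Next, going from electronic energy to enthalpy at B3LYP-D3(BJ)/def2-SVP in the gas phase lowers the barrier, counted from the complex of the two partners, by 1.2 kcal/mol. The free energy of activation is the difference in free energy between the saddle point and the starting minimum, thermal and entropic terms of both included. In this kind the step has a barrier in free energy (harmonic, 1 atm) above the complex of the two partners at ωB97M-V/def2-TZVP//B3LYP-D3(BJ)/def2-SVP in the gas phase that comes to 31.9 kcal/mol. What does another treatment of the low modes give? The answer is a barrier in free energy (low modes after Grimme, 1 atm) above the complex of the two partners at ωB97M-V/def2-TZVP//B3LYP-D3(BJ)/def2-SVP in the gas phase that comes to 29.8 kcal/mol. What does the change of standard state do? The harmonic value appears as a barrier in free energy (harmonic, 1 M) above the complex of the two partners at ωB97M-V/def2-TZVP//B3LYP-D3(BJ)/def2-SVP in the gas phase that comes to 31.9 kcal/mol.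

Last, the level of theory. What do other levels give for the same structures? Side by side, on the geometries optimised at B3LYP-D3(BJ)/def2-SVP, the saddle point's and those of the minima on both sides, the barrier in electronic energy above the complex of the two partners in the gas phase comes to 24.6 kcal/mol at B3LYP-D3(BJ)/def2-SVP, 26.4 kcal/mol at B3LYP/6-31G(d), 26.2 kcal/mol at B3LYP-D3(BJ)/def2-TZVP, 28.6 kcal/mol at M06-2X/def2-TZVP and 27.8 kcal/mol at ωB97M-V/def2-TZVP. Expressed as shifts, set against B3LYP-D3(BJ)/def2-SVP, B3LYP/6-31G(d)//B3LYP-D3(BJ)/def2-SVP raises the barrier, counted from the complex of the two partners, by 1.8 kcal/mol, both in electronic energy in the gas phase. Likewise, set against B3LYP-D3(BJ)/def2-SVP, B3LYP-D3(BJ)/def2-TZVP//B3LYP-D3(BJ)/def2-SVP raises the barrier, counted from the complex of the two partners, by 1.6 kcal/mol, both in electronic energy in the gas phase. Finally, set against B3LYP-D3(BJ)/def2-SVP, M06-2X/def2-TZVP//B3LYP-D3(BJ)/def2-SVP raises the barrier, counted from the complex of the two partners, by 3.9 kcal/mol, both in electronic energy in the gas phase.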